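The step as drawn: `O=[N+]([O-])/[CH:6]=[CH:9]/[CH:1]=[CH2:5].Fc1ccc(C[CH:2]=[O:4])cc1>>O=[N+]([O-])[C@H:6]1[CH:9]=[CH:1][CH2:5][O:4][C@@H:2]1Cc1ccc(F)cc1`. On seeing these two molecules, the forecaster pictured the nitro-bearing chain as the four-atom part and the aldehyde carbonyl as the two-atom part. I start from that picture.

As drawn, from left to right, this step is a hetero-Diels-Alder reaction of a diene with a heterodienophile.

I name the players. Partner A is `[CH2:5]=[CH:1]/[CH:9]=[CH:6]/[N+](=O)[O-]`, which bears C1, C5, C6 and C9, and partner B is `[O:4]=[CH:2]Cc1ccc(F)cc1`, which bears C2 and O4.

Now I read the labels. C6 carries the nitro group. C5 is the methylene end of the chain. C2 is the aldehyde carbon, and it carries the fluorobenzyl group. O4 is the carbonyl oxygen. Two bonds form: C6-C2 and C5-O4. The new ring has six atoms. In the drawn product, C9-C1 rises to a double bond. C6-C9 drops to a single bond, C1-C5 drops to a single bond, and C2-O4 drops to a single bond. That much is plain from the drawing.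

I hold the numbers back and follow the forecast. The forecaster reasoned that the nitro group drains electron density from the diene. It reasoned that C5 would be the electrophilic end of the chain and would pair with the carbonyl oxygen. The forecaster thought that C2 would be the electrophilic end of the aldehyde, and that C6 would turn nucleophilic as the nitro group took up charge. The forecaster expected C5-O4 to be fairly short at the saddle point and C6-C2 to stay long.

The barrier is the next thing. The forecaster judged aldehydes to be reluctant partners without a Lewis acid. It reasoned that two molecules combining would pay an entropic cost. Both points were expected to push the barrier up. The forecaster judged that the saddle point would sit roughly midway along the path, and that its position would be central.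

Now the calculation, and energy comes next. Energies are given in free energy (harmonic, 1 M) at ωB97M-V/def2-TZVP//B3LYP-D3(BJ)/def2-SVP in the gas phase and a barrier is counted from the separated molecules, unless something else is named.

The climb comes out as a 36.4 kcal/mol barrier in free energy (harmonic, 1 M) above the separated molecules at ωB97M-V/def2-TZVP//B3LYP-D3(BJ)/def2-SVP in the gas phase. The blind forecast of 31.0 kcal/mol for the barrier in free energy (harmonic, 1 M) above the separated molecules at ωB97M-V/def2-TZVP//B3LYP-D3(BJ)/def2-SVP in the gas phase came out 5.4 kcal/mol too low.

I note the overall balance of the step: a -10.8 kcal/mol reaction energy in free energy (harmonic, 1 M) between the separate, relaxed molecules of the two sides at ωB97M-V/def2-TZVP//B3LYP-D3(BJ)/def2-SVP in the gas phase.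

On to the saddle point itself. The optimised structure has a single imaginary frequency of 515i cm-1.

I take the carbon-carbon bond now. The saddle point has C6-C2 at 2.16 Å at the transition state. The forecast of 2.45 Å for C6-C2 came out 0.29 Å too long.

Then the carbon-oxygen bond. Here the structure has C5-O4 at 1.93 Å. The forecast of 1.95 Å for C5-O4 came out 0.02 Å too long, which counts as a hit.

Past the saddle point, the ring holds C6-C2 at 1.55 Å at the product end of the path and C5-O4 at 1.41 Å.

Which orbital pair sits closer? The gap from the HOMO of partner B to the LUMO of partner A at B3LYP-D3(BJ)/def2-SVP, 3.8 eV, is smaller than the gap from the HOMO of partner A to the LUMO of partner B at B3LYP-D3(BJ)/def2-SVP, 6.7 eV.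

Next I need bond orders and charges. By bond order is meant the Wiberg bond order in the IAO basis, by charge the IAO charge, at B3LYP-D3(BJ)/def2-SVP.

I begin with the two new bonds. The bond order of C6-C2 at the transition state, 0.38, and that of C5-O4, 0.41, are about the same. The chain of the diene carries a C9-C1 bond order of 1.48 at the transition state, a C6-C9 bond order of 1.36 and a C1-C5 bond order of 1.38. The old carbonyl bond has a C2-O4 bond order of 1.45.

Now the charges. Partner A has given up 0.09 e of charge at the transition state, and partner B has taken up 0.09 e of charge at the transition state. At the methylene end, the calculation places a charge of -0.25 e on C5 at the reactant end of the path and a charge of -0.09 e on C5 at the transition state. For the aldehyde carbon I read a charge of 0.29 e on C2 at the reactant end of the path and a charge of 0.18 e on C2 at the transition state.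

How far have the new bonds come? C6-C2 has made 40% of its change in bond order. C5-O4 has made 43% of its change in bond order. The two forming bonds have made 42% of their change in bond order on average. At the transition state, C5-O4 and C6-C2 are about equally far along.

The imaginary mode is the next thing I check. C6-C2 makes up 49% of the stretching of the two forming bonds in the imaginary mode. Along the path the bonds change in one stage.

One question remains: where does the saddle point sit? The blind forecast that the transition state would be central holds: the saddle point is central.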